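`FC(F)(F)[C:3]#[N+:8][S-:5].CO[C:4]1=[CH:7]CCCC1=O`

C3 of `FC(F)(F)[C:3]#[N+:8][S-:5]` bears a trifluoromethyl group and is joined by a triple bond to N8, which is joined by a single bond to the terminal S5; as drawn, N8 carries a formal positive charge and S5 a formal negative charge. C4 of `CO[C:4]1=[CH:7]CCCC1=O` bears a methoxy group and stands next to the ring's ketone carbon. The step as drawn is `FC(F)(F)[C:3]#[N+:8][S-:5].CO[C:4]1=[CH:7]CCCC1=O>>CO[C@:4]12C(=O)CCC[C@H:7]1[C:3](C(F)(F)F)=[N:8][S:5]2`. As drawn, from left to right, this step is a 1,3-dipolar cycloaddition of a nitrile sulfide to an alkene.

The alkene is the double bond C7-C4, which lies in a six-membered carbocycle. C7 carries one hydrogen and a ring methylene group; C4 carries the methoxy oxygen and the ketone carbon. The reacting ends of the other partner are C3 and S5, with N8 between them. Two bonds form in this step. The new bond C3-C7 joins the carbon end of that chain to the alkene carbon with the hydrogen, and the new bond S5-C4 joins the sulfur end to the alkene carbon with the methoxy group. C7-C4 drops to a single bond, and C3-N8, a triple bond as drawn in the reactant, is a double bond in the product. The ketone carbon and the three ring methylene groups take no part in these bond changes. The product holds a new five-membered ring of C3, N8, S5, C4 and C7, fused to the carbocycle along C7-C4. C4 now bears S5 beside its methoxy group, C7 bears C3 beside its hydrogen, and C3 keeps the trifluoromethyl group. The formal charges on N8 and S5 are absent from the product as drawn.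

Geometries from B3LYP-D3(BJ)/def2-SVP; on them electronic energies in the gas phase, barriers from the complex of the two partners. From the separated molecules this step's barrier at M06-2X/def2-TZVP reads 2.7 kcal/mol; they first bind to a complex 3.1 kcal/mol below them, and from that complex the barriers here are counted. At M06-2X/def2-TZVP this step's barrier is 5.8 kcal/mol, at ωB97M-V/def2-TZVP 5.7 kcal/mol: a move by -0.1 kcal/mol. For that change the class's median is -0.9 kcal/mol over 667 steps computed alike; eight of ten lie between -1.5 kcal/mol and -0.3 kcal/mol; this step lies over the upper end of that span. For a next step of this class computed alike: add the class's median to the barrier at M06-2X/def2-TZVP and allow for 0.6 kcal/mol: in eight of ten or more of these steps the sum lay that near the barrier at ωB97M-V/def2-TZVP. This step's own sum, 4.9 kcal/mol, misses its barrier at ωB97M-V/def2-TZVP by 0.8 kcal/mol: more than the allowance; taken as it is, the barrier at M06-2X/def2-TZVP misses that at ωB97M-V/def2-TZVP by 0.1 kcal/mol; this step is itself among the 667 steps counted.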